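Which bonds have to be made and which broken, between which labelled atoms, in the step `C[c:7]1[cH:8][cH:9]c(=O)o[cH:4]1.CC(=O)[C:6]#[CH:3]>>CC(=O)[C:6]1=[CH:3][C@H:9]2C(=O)O[C@@H:4]1[C:7](C)=[CH:8]2`? As drawn, from left to right, this step is a Diels-Alder reaction of a 2-pyrone with an alkyne. Two bonds have to be made, C9-C3 and C4-C6, and none is broken outright. On the left stand two molecules. The pyrone is a six-membered ring of C7, C8, C9, a carbonyl carbon, the ring oxygen and C4, with C4 bonded to that oxygen and C9 bonded to the carbonyl carbon. A methyl group is attached to C7, while C4, C8 and C9 each carry one hydrogen. The alkyne is a ketone: C6 bears an acetyl group and C3, the other end of the triple bond, carries a hydrogen. On the right stands one molecule, a bridged bicyclic lactone. C4 and C9 are its bridgeheads, and three bridges join them: the lactone unit of oxygen and carbonyl carbon, the unit of C6 and C3, and the unit of C7 and C8. The C3-C6 triple bond is a double bond on this side, with the acetyl group on C6, next to C4. C8-C7 rises to a double bond, with the methyl group on C7, also next to C4. C9-C8 drops to a single bond, and C7-C4 drops to a single bond. Only the level of the energy changes: the geometries are those of B3LYP-D3(BJ)/def2-SVP; each reaction energy is taken between the separate, relaxed molecules of the two sides; electronic energies in the gas phase are used throughout. For this step the calculation gives a reaction energy of -42.5 kcal/mol at M06-2X/def2-TZVP and of -46.8 kcal/mol at ωB97M-V/def2-TZVP; that is a shift of -4.3 kcal/mol. In this class, with 389 steps counted, the median shift is -4.9 kcal/mol, with eight of ten between -5.9 kcal/mol and -4.3 kcal/mol; among those counted, this step lies at the upper end of that span. As to a further step of the class, take 4.9 kcal/mol off its reaction energy at M06-2X/def2-TZVP to estimate the one at ωB97M-V/def2-TZVP, usually to within 1.0 kcal/mol (how far the span above reaches from its median); the margin is on the shift between the two levels alone, not on how accurate either level is. On this step: -42.5 kcal/mol less 4.9 kcal/mol gives -47.4 kcal/mol; the value computed at ωB97M-V/def2-TZVP is -46.8 kcal/mol, a gap of 0.6 kcal/mol, inside the margin.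

How often such an estimate holds was counted on some computed cases of the class; for further cases it may hold less often.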